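The bond to be made in `COc1cccc([C:3]#[N+:1][CH-:4][C:7](C(F)(F)F)=[O:9])c1>>COc1cccc(-[c:3]2[n:1][cH:4][c:7](C(F)(F)F)[o:9]2)c1` is C3-O9, and no bond is drawn as breaking outright. The step drawn here, read from left to right, is a ring closure of a C-acyl nitrile ylide to an oxazole. On the left, C3 carries a benzene ring with a methoxy group meta to it and is drawn triple-bonded to N1, which bears a formal positive charge. N1 is joined to C4, a carbon with one hydrogen and a formal negative charge. C4 is joined to C7, which carries the trifluoromethyl group and is double-bonded to O9. The chain therefore runs C3, N1, C4, C7, O9, and its two ends have to meet. On the right, the two formal charges are gone and the molecule holds a five-membered ring. Bond orders are Wiberg bond orders in the IAO basis and charges are IAO charges, at B3LYP-D3(BJ)/def2-SVP. The drawing also asks for changes along the chain: C7-O9 drops to a single bond, C4-C7 gains double-bond character, and C3-N1, drawn triple, ends as a bond of the ring.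

Several questions are open. How close are C3 and O9 at the transition state? How far has the new bond come there, and where do the bonds along the chain stand? Do the charges on the two atoms that meet change on the way? How high is the barrier, and where does the step end?

The optimised saddle point has a single imaginary frequency of 124i cm-1. Its geometry places C3-O9 at 2.46 Å at the transition state, against C3-O9 at 1.36 Å at the product end of the path. The new bond shows a C3-O9 bond order of 0.18 at the transition state, and C3-O9 stands at 11% of its change in bond order. Along the chain, the same structure has a C4-C7 bond order of 1.30, a C3-N1 bond order of 2.24 and a C7-O9 bond order of 1.57. This is an early transition state. For the carbon end of the new bond, the calculation shows a charge of 0.20 e on C3 at the reactant end of the path and a charge of 0.25 e on C3 at the transition state. For the oxygen end, it shows a charge of -0.48 e on O9 at the reactant end of the path and a charge of -0.48 e on O9 at the transition state.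

Now the energy of this saddle point. The level is ωB97M-V/def2-TZVP//B3LYP-D3(BJ)/def2-SVP in the gas phase, the energies are given in electronic energy and a barrier is counted from the reactant at its lowest located minimum, unless something else is named. In the calculation, the barrier in electronic energy above the reactant at its lowest located minimum in the gas phase, always with the saddle point and the minima on both sides as optimised at B3LYP-D3(BJ)/def2-SVP, comes to 1.4 kcal/mol at B3LYP-D3(BJ)/def2-SVP, 1.5 kcal/mol at PBE0-D3(BJ)/def2-SVP, 1.5 kcal/mol at ωB97X-D/6-311+G(d,p), 1.6 kcal/mol at ωB97X-D/def2-SVP and 0.8 kcal/mol at ωB97M-V/def2-TZVP. Does a surrounding continuum shift this figure? Going from the gas phase to the SMD (solvation model based on density) continuum model of acetonitrile at B3LYP-D3(BJ)/def2-SVP, in electronic energy, raises the barrier, counted from the reactant at its lowest located minimum, by 1.7 kcal/mol. Going from the gas phase to the SMD (solvation model based on density) continuum model of toluene at B3LYP-D3(BJ)/def2-SVP, in electronic energy, raises the barrier, counted from the reactant at its lowest located minimum, by 1.1 kcal/mol. Past the saddle point, the calculation closes the step with a -46.1 kcal/mol reaction energy at ωB97M-V/def2-TZVP//B3LYP-D3(BJ)/def2-SVP in the gas phase, in electronic energy, between the reactant and the product, each at its lowest located minimum.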